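`COC(=O)[C:7](C#N)=[N+:6]=[N-:9].FC(F)(F)[C:1]#[CH:2]`

Question: what does exchanging the group on C7 of the diazo ester do to the barrier and to the transition state of its ring closure with the trifluoromethyl alkyne?

The single change is the group on C7: the cyano member carries a cyano group there, `COC(=O)[C:7](C#N)=[N+:6]=[N-:9]`, and the vinyl member carries a vinyl group, `C=C[C:7](=[N+:6]=[N-:9])C(=O)OC`. Everything else stays as drawn: the methyl ester on C7, the diazo unit of C7, N6 and N9, and the partner `[CH:2]#[C:1]C(F)(F)F`, with its trifluoromethyl group on C1 and its hydrogen on C2.

The cyano member runs as `COC(=O)[C:7](C#N)=[N+:6]=[N-:9].FC(F)(F)[C:1]#[CH:2]>>COC(=O)[C@:7]1(C#N)[N:6]=[N:9][C:1](C(F)(F)F)=[CH:2]1`, and the vinyl member runs in the same way as `C=C[C:7](C(=O)OC)=[N+:6]=[N-:9].FC(F)(F)[C:1]#[CH:2]>>C=C[C@@:7]1(C(=O)OC)[N:6]=[N:9][C:1](C(F)(F)F)=[CH:2]1`. In both, C7-C2 forms and N9-C1 forms, closing a ring of five atoms: C7, N6, N9, C1 and C2. C7-N6 drops to a single bond, and C1-C2 drops from a triple to a double bond. The varied group therefore sits directly on an atom that gains a bond, and N9, the other end of the diazo unit, lies two bonds away from C7.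

Three questions are open. How high is the barrier in each member? What happens at C7-C2, the bond on the carbon that carries the varied group, and what happens at N9-C1? Where does each step end?

For the energies, the level is ωB97M-V/def2-TZVP//B3LYP-D3(BJ)/def2-SVP in the gas phase and the energies are given in electronic energy, unless something else is named; a barrier is counted from the separated molecules. In the calculation, from the vinyl member to the cyano member the barrier in electronic energy above the separated molecules at ωB97M-V/def2-TZVP//B3LYP-D3(BJ)/def2-SVP in the gas phase goes up by 3.6 kcal/mol, from 15.7 kcal/mol to 19.3 kcal/mol.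

Now the two saddle points, beginning with their place on the path. For the language of bond change, by bond order is meant the Wiberg bond order in the IAO basis, at B3LYP-D3(BJ)/def2-SVP. At these structures, the transition state is early in both members.

Next come the two forming bonds, taken one at a time: C7-C2 on the carbon that carries the varied group, then N9-C1 at the other end of the diazo unit, and then the balance between them. Set side by side in the calculation, the two members are about the same in the C7-C2 distance, the N9-C1 distance, the mean share of their change in bond order that the two forming bonds have made and the synchronicity, all at the transition state.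

The step ends at the two rings `COC(=O)[C@@:7]1(C#N)[CH:2]=[C:1](C(F)(F)F)[N:9]=[N:6]1` and `C=C[C@:7]1(C(=O)OC)[CH:2]=[C:1](C(F)(F)F)[N:9]=[N:6]1`. In each of them, C7 holds the ester carbon, the varied group, N6 and C2, and the nitrogen pair N6 and N9 is drawn with a double bond. For these two end points, the reaction energy in electronic energy between the separate, relaxed molecules of the two sides at ωB97M-V/def2-TZVP//B3LYP-D3(BJ)/def2-SVP in the gas phase for the vinyl member, -46.3 kcal/mol, is lower than that for the cyano member, -43.1 kcal/mol.

The barrier question can also be put to the method that supplied the geometries: the barrier in electronic energy above the separated molecules at B3LYP-D3(BJ)/def2-SVP in the gas phase for the cyano member, 14.7 kcal/mol, is higher than that for the vinyl member, 12.4 kcal/mol.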